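What does the chain of `NNNCC=O` do in this step, which bonds change between which atoms, and how high is the barrier of the step? In the reactant `N[NH:4][NH:6][CH2:2][CH:3]=O`, a terminal amino group sits on N4, which carries one hydrogen and is bonded to N6. N6 also carries one hydrogen and is bonded to the methylene carbon C2, and C2 bears the formyl carbon C3 with its oxygen and its hydrogen. Three nitrogen atoms stand in a row, and the formyl group stands next to the methylene group. The step as drawn is `N[NH:4][NH:6][CH2:2][CH:3]=O>>[NH:6]=[CH2:2].N[NH:4][CH:3]=O`. In this step, as in every member of its class, a carbon-nitrogen bond forms, a carbon-carbon bond breaks, a nitrogen-nitrogen bond breaks and a carbon-nitrogen single bond becomes a double bond; the members are steps that start from one molecule, all from a public data set and recomputed here. In the steps of one class the same bonds change and the same ones share an atom; the members have at most 9 non-hydrogen atoms. Here the carbon-nitrogen bond that forms is N4-C3, between the formyl carbon and the nitrogen that carries the amino group. C2-C3 breaks, which detaches the formyl carbon from the methylene carbon. N4-N6 breaks, which separates two nitrogens of the row. C2-N6 rises to a double bond. At the saddle point the reacting atoms N4, N6, C2 and C3 form a ring of four atoms. One molecule enters and two leave. One is the imine `[CH2:2]=[NH:6]`, in which C2 bears two hydrogens and a double bond to N6. The other is `N[NH:4][CH:3]=O`, in which N4 now bears C3 in place of N6, and C3 bears N4 in place of C2. Both barriers count from the minimum at the reactant end of the path, at B3LYP-D3(BJ)/def2-SVP, with geometries and harmonic frequencies of that level, as an ideal gas at 298.15 K and 1 atm; in this class one molecule passes through the saddle point. Zero-point energy, thermal enthalpy and entropy all change on the way up; the first two changes, and minus the temperature times the third, make the electronic barrier a free energy of activation. A correction of -1.3 kcal/mol leads from this step's barrier of 53.1 kcal/mol in electronic energy to 51.8 kcal/mol in free energy. Counted over 55 of the class's steps, the correction has a median of -2.7 kcal/mol; the middle four fifths reach from -4.3 kcal/mol to -1.0 kcal/mol; the step told here lies inside that range. The rule to carry over: electronic barrier less 2.7 kcal/mol gives the barrier in free energy, within 1.7 kcal/mol for at least four in five counted steps. On this step the rule predicts 50.4 kcal/mol, the calculation finds 51.8 kcal/mol, 1.4 kcal/mol away, inside the margin.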